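For the step `CN(C)C(=O)C(C)(C)[C:6]#[CH:8].C[S:2][OH:4]>>CN(C)C(=O)C(C)(C)[C:6](=[CH2:8])[S@@:2](C)=[O:4]`, how high is the barrier at each level of theory on offer, and how far does each level stand from the level at which the structures were optimised?

Two bonds have to form, C8-H4 and C6-S2, and one has to break, O4-H4. In the sulfur reactant, O4 carries H4 and is joined to S2, and S2 carries a methyl group. In the alkyne, C8 is the terminal carbon, and C6 is the inner carbon, joined to a quaternary carbon that bears two methyl groups and the dimethylamide group. H4 leaves O4 and ends on C8, which becomes the methylene end of the product. S2 ends on C6, and it keeps both its methyl group and O4. C8-C6 is drawn triple on the left and double on the right. The sulfur-oxygen bond stays in place, drawn single on the left and double on the right. No bond of the dimethylamide group changes as drawn. The step drawn here, read from left to right, is a syn addition of a sulfenic acid to an alkyne over five centres, giving the vinyl sulfoxide.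

The saddle point and the minima on both sides were optimised at B3LYP-D3(BJ)/def2-SVP, and every other level here is a single point on those structures. What does the saddle point cost at the level of the optimisation? What does each of the other levels give for it? And how far does each stand from the first value? The level is B3LYP-D3(BJ)/def2-SVP in the gas phase, the energies are given in electronic energy and a barrier is counted from the separated molecules, unless something else is named. The saddle point of this step has a barrier that comes to 3.9 kcal/mol above the separated molecules, in electronic energy at B3LYP-D3(BJ)/def2-SVP in the gas phase.

Take the other levels by their names, beginning with the two whose names start like that of the optimisation level. The first of these brings a barrier that comes to 14.4 kcal/mol above the separated molecules, in electronic energy at B3LYP/6-31G(d)//B3LYP-D3(BJ)/def2-SVP in the gas phase. The second brings a barrier that comes to 6.5 kcal/mol above the separated molecules, in electronic energy at B3LYP-D3(BJ)/def2-TZVP//B3LYP-D3(BJ)/def2-SVP in the gas phase. The next level carries another functional in its name and yields a barrier that comes to 3.5 kcal/mol above the separated molecules, in electronic energy at PBE0-D3(BJ)/def2-TZVP//B3LYP-D3(BJ)/def2-SVP in the gas phase. Two further names remain. One of them comes with a barrier that comes to 12.3 kcal/mol above the separated molecules, in electronic energy at M06-2X/6-311+G(d,p)//B3LYP-D3(BJ)/def2-SVP in the gas phase. The other comes with a barrier that comes to 9.2 kcal/mol above the separated molecules, in electronic energy at ωB97X-D/def2-SVP//B3LYP-D3(BJ)/def2-SVP in the gas phase.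

Now the reaction energies, in the same order of levels. What do the two sides of the step differ by? The optimisation level assigns the step a -26.8 kcal/mol reaction energy between the separate, relaxed molecules of the two sides, in electronic energy at B3LYP-D3(BJ)/def2-SVP in the gas phase. The calculation continues with a -20.2 kcal/mol reaction energy between the separate, relaxed molecules of the two sides, in electronic energy at B3LYP/6-31G(d)//B3LYP-D3(BJ)/def2-SVP in the gas phase. Next stands a -31.4 kcal/mol reaction energy between the separate, relaxed molecules of the two sides, in electronic energy at B3LYP-D3(BJ)/def2-TZVP//B3LYP-D3(BJ)/def2-SVP in the gas phase. The following level assigns a -36.2 kcal/mol reaction energy between the separate, relaxed molecules of the two sides, in electronic energy at PBE0-D3(BJ)/def2-TZVP//B3LYP-D3(BJ)/def2-SVP in the gas phase. After it comes a -20.6 kcal/mol reaction energy between the separate, relaxed molecules of the two sides, in electronic energy at M06-2X/6-311+G(d,p)//B3LYP-D3(BJ)/def2-SVP in the gas phase. The series closes with a -25.3 kcal/mol reaction energy between the separate, relaxed molecules of the two sides, in electronic energy at ωB97X-D/def2-SVP//B3LYP-D3(BJ)/def2-SVP in the gas phase.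

That leaves the distance of each barrier from the one at the optimisation level, taken once more in the same order. To begin with, going from B3LYP-D3(BJ)/def2-SVP to B3LYP/6-31G(d)//B3LYP-D3(BJ)/def2-SVP, in electronic energy in the gas phase, raises the barrier, counted from the separated molecules, by 10.5 kcal/mol. For the second name in the series, going from B3LYP-D3(BJ)/def2-SVP to B3LYP-D3(BJ)/def2-TZVP//B3LYP-D3(BJ)/def2-SVP, in electronic energy in the gas phase, raises the barrier, counted from the separated molecules, by 2.6 kcal/mol. With the next functional, going from B3LYP-D3(BJ)/def2-SVP to PBE0-D3(BJ)/def2-TZVP//B3LYP-D3(BJ)/def2-SVP, in electronic energy in the gas phase, moves the barrier, counted from the separated molecules, by 0.4 kcal/mol: the two values count as about the same. Of the remaining two names, going from B3LYP-D3(BJ)/def2-SVP to M06-2X/6-311+G(d,p)//B3LYP-D3(BJ)/def2-SVP, in electronic energy in the gas phase, raises the barrier, counted from the separated molecules, by 8.4 kcal/mol. Finally, going from B3LYP-D3(BJ)/def2-SVP to ωB97X-D/def2-SVP//B3LYP-D3(BJ)/def2-SVP, in electronic energy in the gas phase, raises the barrier, counted from the separated molecules, by 5.3 kcal/mol. Outside that comparison, ωB97M-V/def2-TZVP, which benchmarks usually find more accurate, gives this step a barrier of 10.3 kcal/mol and a reaction energy of -30.1 kcal/mol on the same geometries.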